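`COC(=O)C[C:1](/[CH:7]=[N:6]/C)=[N+:9]=[N-:2]`

The bond to be made is N6-N2, and the reaction as drawn is `COC(=O)C[C:1](/[CH:7]=[N:6]/C)=[N+:9]=[N-:2]>>COC(=O)C[c:1]1[cH:7][n:6](C)[n:2][n:9]1`. As drawn, from left to right, this step is a ring closure of an alpha-diazoimine to a 1,2,3-triazole.

What stands at the reacting atoms of the reactant? C1 bears the diazo group, a chain that runs through N9, with its formal positive charge, to N2, with its formal negative charge. C1 also bears a methylene group, which leads on to the methyl ester, and C7, the imine carbon, which carries one hydrogen. N6, the imine nitrogen, carries a methyl group.

What does the new bond close? N6-N2 joins the end of the imine to the end of the diazo chain, so a ring of five atoms closes: C1, C7, N6, N2 and N9. The formal charges of N9 and N2 are gone from the product.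

Which other bonds are redrawn? In a Kekulé drawing of the product, C7-C1 rises to a double bond, and N6-C7 and C1-N9 each drop to a single bond.

The geometries are those optimised in the gas phase, and a solvent model enters by single-point energies on them; barriers are heights above the reactant at its lowest located minimum; one level serves throughout, B3LYP-D3(BJ)/def2-SVP, and the energies are electronic. For this step a barrier of 10.3 kcal/mol in a conductor-like polarizable continuum model of acetonitrile stands beside one of 9.8 kcal/mol in the SMD (solvation model based on density) continuum model of acetonitrile: a change of -0.5 kcal/mol. Looking at all 92 counted steps of this class, the shifts centre on a median of -0.6 kcal/mol, with eight of ten inside -0.7 kcal/mol to -0.4 kcal/mol; this step is one of the counted; it lies within that span. Turning to a further step of this class, its barrier in the conductor-like model of acetonitrile less 0.6 kcal/mol stands for the one in the SMD model of acetonitrile; the margin that goes with the estimate is 0.2 kcal/mol, the farthest that the span runs from its median; the margin is on the shift alone, not on how true either model is. Carried out on this step, the rule gives 10.3 kcal/mol less 0.6 kcal/mol, that is 9.7 kcal/mol; computed in the SMD model of acetonitrile, the barrier is 9.8 kcal/mol, and that leaves 0.1 kcal/mol, inside the margin; with nothing taken off the gap would be 0.5 kcal/mol.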